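`COC(=O)OC[C@:6]1([N:7](C)C)[N:2]=[N:9]1`

Take C6-N2 and C6-N9, the two bonds that have to break in `COC(=O)OC[C@:6]1([N:7](C)C)[N:2]=[N:9]1>>COC(=O)OC[C:6][N:7](C)C.[N:2]#[N:9]`. The step drawn here, read from left to right, is a loss of dinitrogen from a diazirine to a carbene. What do you have on the left? The reactant holds a three-membered ring of one carbon and two nitrogens. Read the labels and you can name its atoms: C6, N2 and N9. N2 and N9 carry nothing beyond each other and C6. What sits at C6 outside the ring? You find two groups there: a dimethylamino group, bonded through N7, and a methylene carbon that carries a methyl carbonate group through oxygen. And which bonds have to be made? Look for a pair of atoms that is joined on the right and apart on the left, and you find none, as N2 and N9 are neighbours on both sides. Their bond is drawn double in the ring and triple in `N#N`, the dinitrogen, which is one of your two products. What is the other one? It is the carbene `COC(=O)OC[C:6][N:7](C)C`, in which C6 has N7 and the methylene carbon as its two neighbours. Only the level of the energy changes: the geometries are those of B3LYP-D3(BJ)/def2-SVP; each reaction energy is taken between the separate, relaxed molecules of the two sides; all energies are electronic energies in the gas phase. At B3LYP/def2-SVP this step's reaction energy is -19.7 kcal/mol; at B3LYP-D3(BJ)/def2-SVP it is -16.1 kcal/mol; the shift is +3.6 kcal/mol. For this class (107 counted steps), the same change of level shifts the reaction energy by +3.3 kcal/mol in the median, by +2.5 kcal/mol to +4.5 kcal/mol in eight of ten; among those counted, this step lies inside that span. Given a further step of the class, its reaction energy at B3LYP/def2-SVP plus 3.3 kcal/mol stands for the one at B3LYP-D3(BJ)/def2-SVP, with a margin of 1.2 kcal/mol, as far as that span reaches from the median; that margin is on the change of level alone. On this step: -19.7 kcal/mol plus 3.3 kcal/mol gives -16.4 kcal/mol; at B3LYP-D3(BJ)/def2-SVP the calculation gives -16.1 kcal/mol; the difference, 0.3 kcal/mol, is inside the margin.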